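A: How high is the barrier for this molecule?

B: Start from the drawing: `COc1ccc(N[C:7](=O)[c:10]2c(C)n[n:4](-[c:6]3ccccc3)[c:5]2-[c:3]2[cH:1]ccc[c:2]2[NH2:8])cc1`. The moving part is C5-C3, the bond joining a five-membered ring to a benzene ring. No bond forms or breaks: this is a rotation around the bond that joins two aromatic rings, through the plane.

A: Where do the numbers come from?

B: A neural network potential named OrbMol v2 yielded the geometries and energies.

A: What sits around that bond?

B: Around C5-C3, N4 bears an aryl ring, C10 bears an acyl carbon, C1 bears a hydrogen and C2 bears an amino group.

A: The forecaster judged the bond crowded on both sides and took the start to hold the rings far from coplanar yet short of perpendicular, with H8 leaning toward the amide oxygen or the face of the phenyl ring. In the flat passage, the forecaster saw the amino group run into the phenyl ring on N4 and H1 run into the amide. The phenyl ring could turn to present its face, the amide could leave the plane, and the amino group could tilt away, and these escapes seemed to soften the contacts. The wider exterior angles of the five-membered ring splayed the neighbours apart, which placed the barrier below that of a comparable biphenyl. Even so, the contact between amino group and phenyl ring looked severe, any hydrogen bond to the carbonyl was lost, and amide conjugation was given up. The forecaster settled on a substantial barrier, slow-ish but not locked.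

B: Values are gas-phase electronic energy, counted from the starting minimum, save where noted. The computation yields a climb of 22.3 kcal/mol in electronic energy to the saddle point and a barrier of 23.0 kcal/mol in free energy at 298 K, low modes after Grimme. The path started from a single initial conformer.

A: How did the forecast do on the barrier?

B: For the barrier in electronic energy the forecast was 18.0 kcal/mol, 4.3 kcal/mol too low.

A: And the far end of the path?

B: The second minimum sits 3.7 kcal/mol above the first in electronic energy. The free energy of the step at 298 K comes to 3.3 kcal/mol. The path also carries a barrier of 18.6 kcal/mol in electronic energy for the way back.

A: How does the geometry run?

B: The twist of one ring against the other moves from about 70° through 7° at the saddle to about 85°. The guess for the twist at the start, 65°, lay about 5° too narrow. At the transition state C10 faces C1 and N4 faces C2. The dihedral angle C10-C5-C3-C2 measures 179° in the transition structure. Where C10 passes C1, the nearest approach is C7···H1 at 2.18 Å, and where N4 passes C2, C6···H8 closes to 2.19 Å in the transition state.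

A: What of the bond itself and its angles?

B: C5-C3 is 1.48 Å in the first minimum, 1.50 Å at the saddle and 1.48 Å in the second minimum. The angle C5-C3-C1 reads 115° in the transition state, against 120° in the first minimum and 120° in the second minimum.

A: Does anything else move?

B: The group joined through C7-C10 turns as well, and a turn about N4-C6 comes with the motion.

A: What stands behind these numbers?

B: The potential mimics ωB97M-V in def2-TZVPD.

A: Was any other passage followed?

B: Only this passage was computed, not the one that brings C10 past C2.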